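Start at the reactant end of the path, with two partners and every bond still as drawn. The reaction on the page is `C[N-:1][N+:4]#[C:3]c1ccc(F)cc1.COC(=O)[C:5]#[N:2]>>COC(=O)[c:5]1[n:1](C)[n:4][c:3](-c2ccc(F)cc2)[n:2]1`.

The step drawn here, read from left to right, is a 1,3-dipolar cycloaddition of a nitrile imine to a cyano group.

The left partner has a chain of three atoms to look at. C3 carries the fluorophenyl ring and is triple-bonded to N4, N4 bears the formal positive charge, and N1 bears the formal negative charge and a methyl group. The other partner has C5 triple-bonded to N2, with the ester group on C5. Reading the right-hand side of the drawing, C3 ends up bonded to N2 and N1 ends up bonded to C5, so two bonds form: C3-N2 and N1-C5. The product carries a five-membered ring with three nitrogens and two carbons. In that ring the methyl group stays on N1, the ester group on C5 and the fluorophenyl ring on C3. C3-N4 and N2-C5, the triple bonds of the drawing, are both ring bonds on the right.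

To read the path, two conventions come into play. The level is B3LYP-D3(BJ)/def2-SVP in the gas phase, the energies are given in electronic energy and a barrier is counted from the complex of the two partners, unless something else is named. Bond orders are Wiberg bond orders in the IAO basis.

Begin with the pair C3 and N2 and the pair N1 and C5, the atoms that end up bonded: the point at 25% of the stretch of the path in which the bonds change has an electronic energy at B3LYP-D3(BJ)/def2-SVP in the gas phase of 8.4 kcal/mol above the complex of the two partners, with 2.27 Å for C3-N2 (bond order 0.19), 2.33 Å for N1-C5 (0.17).

Where does the transition state lie? The transition state lies at 32% of the stretch of the path in which the bonds change.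

How high is that pass? The climb comes out as an 8.8 kcal/mol barrier in electronic energy above the complex of the two partners at B3LYP-D3(BJ)/def2-SVP in the gas phase. Beside it stands a 9.8 kcal/mol barrier in electronic energy above the complex of the two partners at ωB97M-V/def2-TZVP//B3LYP-D3(BJ)/def2-SVP in the gas phase.

How far have the bond changes come at that pass? Judged by how far the bond changes have come at the transition state, 18% on average (under 40% early, over 60% late), the transition state is early; the per cent of the stretch says where it lies on the way, which is another measure.

Which of the two new bonds has come further there? At the transition state, C3-N2 and N1-C5 are about equally far along.

Do the two new bonds change together along the path, or one after the other? Along the path C3-N2 and N1-C5 change together.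

By what point of the stretch is each new bond at the midpoint of its change? C3-N2 has made half of its change by 59% of the stretch of the path in which the bonds change, and N1-C5 has made half of its change by 61% of that stretch.

The path has a single stage.

Now look again at C3 with N2 and N1 with C5: the point at 77% of the stretch of the path in which the bonds change has an electronic energy at B3LYP-D3(BJ)/def2-SVP in the gas phase of 29.9 kcal/mol below the complex of the two partners, with 1.65 Å for C3-N2 (bond order 0.95), 1.65 Å for N1-C5 (0.91).

The path goes on beyond the point at 77% of that stretch: the energy there is still 53.3 kcal/mol above the minimum at the product end of the path. The calculation gives a -83.2 kcal/mol reaction energy in electronic energy between the minima at the two ends of the path at B3LYP-D3(BJ)/def2-SVP in the gas phase.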